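The forecaster could see the two drawn structures, the list of bonds that change, and the method and medium of the calculation to come. It saw no energy, no length and no bond order. The reactant is `N[C:4](N)=[C:1](N)C[C:7](O)=[O:2]`, and the product is `N[C:4]1(N)[O:2][C@:7]2(O)C[C@@:1]21N`. In the reactant C4 carries two amino groups and is doubly bonded to C1. C1 carries one amino group and a methylene group, and that methylene leads on to C7, the carbon of the carboxylic acid, whose carbonyl oxygen is O2. Two new bonds are drawn in the product. C7-C1 forms, and with the methylene already in place a ring of three carbons closes. C4-O2 forms, and a ring of four atoms closes through C4, O2, C7 and C1. The two rings share the C7-C1 edge. C4-C1 drops to a single bond, and C7-O2 drops to a single bond.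

From these structures the forecaster reasoned that two small fused rings would be costly to build. It reasoned that the conjugated alkene and the carbonyl double bond would both have to be given up. The barrier was therefore expected to be very high. The forecaster thought that the amino groups would stabilise a separation of charge, and it thought that this would take something off the barrier. The forecaster inferred from the costly product that the transition state should be late. On the sequence, the forecaster pictured C1 as the nucleophilic carbon that would attack C7. The forecaster argued that this attack would push electron density onto O2, and it argued that C4 would then be open to closure by O2. At the saddle point C7-C1 was accordingly expected to be a stretched single bond. C4-O2 was expected to be still long there.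

The geometry comes before the energy. The calculation places the reacting atoms in a ring of four atoms at the transition state and gives lengths of 1.52 Å for C7-C1 and 1.96 Å for C4-O2 at the transition state. For reference, the calculation gives C7-C1 measuring 1.50 Å at the product end of the path and C4-O2 measuring 1.53 Å.

How far each bond has come is a question for the bond orders. On the definitions, charges are IAO charges and bond orders are Wiberg bond orders in the IAO basis, at B3LYP-D3(BJ)/def2-SVP. By the calculation, the bond order of C7-C1 at the transition state, 0.83, is larger than that of C4-O2, 0.38. As a share of the whole change, C7-C1 stands at 93% of its change in bond order at the transition state, whereas C4-O2 stands at 48% of its change in bond order. The calculation also finds that the path runs in one stage, and that along the path C4-O2 lags behind C7-C1. For the other two bonds of the ring the calculation gives a C4-C1 bond order of 0.94 at the transition state and a C7-O2 bond order of 1.09.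

The charges speak to the pictured flow of electrons. For the oxygen the calculation gives O2 with a charge of -0.48 e at the reactant end of the path and then O2 with a charge of -0.66 e at the transition state. For the diamino carbon it gives C4 with a charge of 0.23 e at the reactant end of the path and then C4 with a charge of 0.37 e at the transition state.

The energies remain. As to the convention, energies are given in electronic energy at ωB97M-V/def2-TZVP//B3LYP-D3(BJ)/def2-SVP in the gas phase, unless something else is named, and a barrier is counted from the minimum at the reactant end of the path. The calculation gives a 56.6 kcal/mol barrier in electronic energy above the minimum at the reactant end of the path at ωB97M-V/def2-TZVP//B3LYP-D3(BJ)/def2-SVP in the gas phase. For the step as a whole it gives a reaction energy of 48.8 kcal/mol in electronic energy between the minima at the two ends of the path at ωB97M-V/def2-TZVP//B3LYP-D3(BJ)/def2-SVP in the gas phase.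

The verdicts can now be taken item by item. On the height of the climb, the blind forecast of 60.0 kcal/mol for the barrier in electronic energy above the minimum at the reactant end of the path at ωB97M-V/def2-TZVP//B3LYP-D3(BJ)/def2-SVP in the gas phase came out 3.4 kcal/mol too high. On the place of the saddle point along the path, the blind forecast that the transition state would be late holds: the transition state is late. On the carbon-carbon distance, the blind forecast of 1.85 Å for C7-C1 at the transition state came out 0.33 Å too long. On the carbon-oxygen distance, the forecast of 2.20 Å for C4-O2 came out 0.24 Å too long.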